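The bonds to be made and broken can be read from the drawn reaction, `C1C[C:7]([C@@H:5](C)C(=O)N(C)C2CCCCC2)([O:9][C:1](=[O:6])C)CCN1>>[O:9]=[C:1](C)[OH:6].C1CCC(CC1)N(C)C(=O)[C:5](=[C:7]1CCNCC1)C`: O6-H5 forms, O9-C7 breaks and C5-H5 breaks. In kind, the step is a loss of acetic acid from an acetate.

What stands around the reacting atoms? The reactant holds a saturated ring of six atoms, one of them a nitrogen that carries a hydrogen. C7 belongs to this ring and bears the acetate oxygen O9. C5 is bonded to C7 outside the ring, and it carries a methyl group, the amide carbonyl group and H5. The amide nitrogen bears a methyl group and a cyclohexyl group.

Which of the two acetate oxygens receives H5? The labels settle this. In the product the former H5 is bonded to O6, the carbonyl oxygen of the acetate, and O9 is the oxygen that loses its bond to C7. The acetate carbon C1 changes its partners as well: C1-O6 turns into a single bond and C1-O9 rises to a double bond. C7-C5 turns into a double bond, so the ring now carries an exocyclic alkene.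

How long are the changing bonds on either side of the step? The optimised reactant has O9-C7 of length 1.47 Å at the start of the path and C5-H5 measuring 1.09 Å at the path's start. The acetic acid on the product side has an O6-H5 length of 0.98 Å at the path's end.

And at the saddle point? The saddle point has 1.49 Å for O6-H5 and 2.30 Å for O9-C7 and 1.22 Å for C5-H5 at the saddle point.

What do the bond orders say about the same structure? Here the bond orders are Wiberg values, computed with GFN2-xTB. For the two bonds to H5, the saddle point shows a C5-H5 bond order of 0.57 in the transition state and an O6-H5 bond order of 0.23. The bond between the ring carbon and the acetate oxygen comes to an O9-C7 bond order of 0.15. Around C1, the calculation shows a C1-O9 bond order of 1.50 and a C1-O6 bond order of 1.43. The carbon-carbon bond of the alkene shows a C7-C5 bond order of 1.29.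

How high is the barrier to this arrangement of atoms? OrbMol v2 (a neural network potential) provided both energies and geometries. The potential approximates ωB97M-V/def2-TZVPD. A small network taught on like steps at the potential's target DFT level adjusted the electronic energies and left the geometries unchanged. The scale is gas-phase electronic energy, from the reactant-side minimum. This step has a barrier that comes to 38.4 kcal/mol. A single starting conformer underlies the barrier.

Where does the step finish, once acetic acid and the alkene stand apart from the transition state? The two sides differ by a reaction energy that comes to 2.7 kcal/mol from start to end of the path, the products lying together as one complex. Zero-point energy is missing from the electronic energies, and a hydrogen moves in this step.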